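A: How high is the barrier of this step?

B: Take the drawing first. `CC(C)=CC[C@H]1C[C@H](O)c2ccccc2[C:1]1=[O:5].[MnH:4]<-1<-2(<-[C-]#[O+])(<-[P:7](C)(CC[NH:8]2CC[P:2]1(C)C)C)<-[C-]#[O+]>>CC(C)=CC[C@H]1C[C@H](O)c2ccccc2[C@H:1]1[O-:5].[Mn+:4]<-1<-2(<-[NH:8](CC[P:7]1(C)C)CC[P:2]2(C)C)(<-[C-]#[O+])<-[C-]#[O+]`

A: What happens here is the shift of a hydride from a pincer complex of manganese to a carbonyl group, as far as the ion pair.

B: The carbonyl group belongs to a six-membered ring fused to a benzene ring, and that ring also carries a hydroxyl group and a dimethylallyl side chain. Both energies and geometries come from OrbMol v2 (a neural network potential).

A: What sits on Mn4?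

B: The ligands on Mn4 at the start include two carbon monoxide ligands and an amine pincer with two dimethylphosphino arms. H4 sits directly on Mn4, H8 sits on N8, and ethylene bridges tie N8 to P2 and to P7. Arrows in the drawing mark ligands that give both electrons of the bond.

A: Which atoms take part in the change?

B: By the drawing, C1-H4 forms while Mn4-H4 breaks. In the drawn end, C1 carries O5 as an alkoxide, and Mn4 carries a positive charge.

A: Does the drawing tell us how the partners meet?

B: The two drawn molecules make up a single complex at the start.

A: And do the partners part at the end?

B: The step ends at an ion pair, in which O5 is held by H8 on N8.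

A: Does H4 lose all contact with the metal?

B: Though it is not drawn, at the end H4 is still held by Mn4 as well.

A: What spin state applies?

B: The complex was taken as a singlet at all three points.

A: Can we compare the shapes at the outset and at the finish?

B: No bond lengths are given for the start and the end, as too few were checked.

A: Then what does the moving part look like?

B: C1-H4 is 1.60 Å at the top, and Mn4-H4 is 1.73 Å at the top. The angle Mn4-H4-C1 is 153° at the top. O5···H8 measures 1.72 Å at the top, and N8-H8 measures 1.04 Å at the top. O5-C1 is 1.26 Å at the top.

A: And the pincer around the metal?

B: At the top Mn4-N8 measures 2.13 Å, and Mn4-P2 is 2.28 Å at the top. At the top Mn4-P7 stands at 2.24 Å.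

A: Now the energies.

B: OrbMol v2 was fitted to ωB97M-V/def2-TZVPD, and a small network taught at this level on similar steps corrected the electronic energies.

A: What serves as the reference?

B: The scale is gas-phase electronic energy, from the starting form. The step crosses a 9.1 kcal/mol barrier. Just one starting conformer and arrangement of the partners was followed.

A: And the finish?

B: The second minimum sits 6.2 kcal/mol above the first. In one direction, forward or back, the barrier is near the method's error. Electronic energies include no zero-point energy, while a hydrogen moves in this step.

A: Where does this stand in the cycle?

B: This is a single step of the cycle, from a complex treated as already formed.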